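`C[SiH:4](C)[C:7](c1ccc(Br)cc1)=[O:6]`

A dimethylsilyl group and a para-bromophenyl ring both sit on the carbonyl carbon C7 of the molecule on the left, and the carbonyl oxygen O6 is attached to C7 alone: `C[SiH:4](C)[C:7](c1ccc(Br)cc1)=[O:6]>>C[SiH:4](C)[O:6][C:7]c1ccc(Br)cc1`. As drawn, from left to right, this step is a 1,2-shift of silicon from carbon to oxygen in an acylsilane. The reactant is `C[SiH:4](C)[C:7](=[O:6])c1ccc(Br)cc1`, one neutral molecule in which the silicon atom Si4 is attached directly to the carbonyl carbon. The product is `C[SiH:4](C)[O:6][C:7]c1ccc(Br)cc1`, also one neutral molecule, with the same atoms in a new arrangement: it is a silyl ether of a carbene. Read from the aromatic ring, the chain runs to C7, then O6, then Si4. The new bond on the product side is Si4-O6, which joins the silicon to the oxygen. The bond that is gone is Si4-C7, which tied the silicon to the carbonyl carbon in the reactant. The drawing also changes between the other two reacting atoms: C7-O6 drops to a single bond from the double bond of the carbonyl group. On the right, C7 has two bonds drawn to it, one to O6 and one to the aromatic ring. It carries no hydrogen and no formal charge: a carbene centre. O6, with one neighbour on the left, has two on the right, C7 and Si4. Si4 has four bonds on each side, with O6 in the place that C7 held. A reaction energy here is the product side's energy less the reactant side's, taken between the reactant and the product, each at its lowest located minimum; the class is one in which one molecule becomes another; everything here is at B3LYP-D3(BJ)/def2-SVP in the gas phase, the geometries and harmonic frequencies too. This step's reaction energy: 30.3 kcal/mol in electronic energy, 29.6 kcal/mol with zero-point energy; the correction is -0.7 kcal/mol. Every vibration keeps some energy even at absolute zero, its zero-point energy; no molecule is gained or lost here, so the correction reflects stiffer or softer vibrations, not more or fewer of them. Over all 14,077 computed steps in which one molecule becomes another, whatever their class, none larger than 26 non-hydrogen atoms, the corrections centre on a median of 0.0 kcal/mol, with four in five between -0.9 kcal/mol and +1.8 kcal/mol; a step of an unknown class can go by its electronic reaction energy alone, give or take 1.8 kcal/mol. The 105 steps counted for this class have their median correction at -0.7 kcal/mol, and four in five of the corrections lie between -0.9 kcal/mol and -0.3 kcal/mol; this step's own correction lies inside that range. The class's rule gives a further step's reaction energy with zero-point energy as its electronic reaction energy less 0.7 kcal/mol, give or take 0.4 kcal/mol (how far that range reaches from its median); neither margin says how accurate a reaction energy is at this level: each measures the spread of the correction. This step by the coarser rule: 30.3 kcal/mol unchanged, against 29.6 kcal/mol from the calculation, a gap of 0.7 kcal/mol, inside that rule's margin of 1.8 kcal/mol. With the class's median, 30.3 kcal/mol less 0.7 kcal/mol, the estimate for this step, 29.6 kcal/mol, meets the computed value to the tenth; on this step the class's rule is the closer of the two.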